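Note to self, for later. In `C[Si-:4](C)[S@H+:7]CC1CCCC1>>C[SiH:4](C)[S:7]CC1CCCC1` the bonds to keep an eye on are Si4-H7, which forms, and S7-H7, which breaks. Reading the left side: Si4 carries two methyl groups and a formal negative charge, and it is bonded to S7. S7 carries a formal positive charge, H7 and a methylene group attached to a five-membered carbon ring. On the right side both formal charges are gone: Si4 holds the former H7 and its two methyl groups, S7 keeps the methylene group, and the Si4-S7 link is drawn single on both sides. The ring and the methyl groups take no part in the drawn change. The step drawn here, read from left to right, is a shift of a hydrogen from sulfur to silicon in the Lewis adduct of a silylene with a single thiol molecule, the second half of the insertion into the S-H bond, computed in the gas phase.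

H7 therefore moves between two atoms that are already bonded to each other. How high is the saddle point on the way from S7 to Si4? How much energy separates the two ends of the path? And how far does each number differ from one level of theory to the next?

The saddle point and the minima on both sides were optimised at B3LYP-D3(BJ)/def2-SVP in the gas phase; every other level below is a single point on those geometries. Unless the sentence names something else, read every energy as electronic energy at B3LYP-D3(BJ)/def2-SVP in the gas phase and every barrier as measured from the minimum at the reactant end of the path.

Start with the level of the geometries. For H7 on its way from S7 to Si4, the calculation gives a barrier of 9.0 kcal/mol at B3LYP-D3(BJ)/def2-SVP in the gas phase, in electronic energy, above the minimum at the reactant end of the path. The two ends of the path are separated by a reaction energy of -53.2 kcal/mol at B3LYP-D3(BJ)/def2-SVP in the gas phase, in electronic energy, between the minima at the two ends of the path.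

Next, as a single point on those geometries, the saddle point comes out with a barrier of 8.6 kcal/mol at B3LYP/def2-SVP//B3LYP-D3(BJ)/def2-SVP in the gas phase, in electronic energy, above the minimum at the reactant end of the path. The two ends come out with a reaction energy of -52.7 kcal/mol at B3LYP/def2-SVP//B3LYP-D3(BJ)/def2-SVP in the gas phase, in electronic energy, between the minima at the two ends of the path. In electronic energy in the gas phase, the change from B3LYP-D3(BJ)/def2-SVP to B3LYP/def2-SVP//B3LYP-D3(BJ)/def2-SVP moves the barrier, counted from the minimum at the reactant end of the path, by 0.4 kcal/mol: the two values count as about the same.

Last, again as a single point on those geometries, the saddle point stands at a barrier of 8.2 kcal/mol at PBE0-D3(BJ)/def2-TZVP//B3LYP-D3(BJ)/def2-SVP in the gas phase, in electronic energy, above the minimum at the reactant end of the path. For the two ends the calculation has a reaction energy of -55.4 kcal/mol at PBE0-D3(BJ)/def2-TZVP//B3LYP-D3(BJ)/def2-SVP in the gas phase, in electronic energy, between the minima at the two ends of the path. In electronic energy in the gas phase, the change from B3LYP-D3(BJ)/def2-SVP to PBE0-D3(BJ)/def2-TZVP//B3LYP-D3(BJ)/def2-SVP moves the barrier, counted from the minimum at the reactant end of the path, by 0.8 kcal/mol: the two values count as about the same.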